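`C[CH2:1][OH:3].COc1ccccc1[C:5](C(F)F)=[O:7]>>C[CH:1]=[O:3].COc1ccccc1[C@H:5](C(F)F)[OH:7]`

`C[CH2:1][OH:3].FC(F)[C:5](C1OCCO1)=[O:7]>>C[CH:1]=[O:3].FC(F)[C@@H:5](C1OCCO1)[OH:7]`

Read from left to right, both reactions drawn here are of one class: each is an uncatalysed transfer of two hydrogens from an alcohol to a carbonyl group.

The single change between the two structures is the group on C5. The 2-methoxyphenyl member carries a benzene ring there, with a methoxy group ortho to the point of attachment. The 1,3-dioxolan-2-yl member carries a saturated five-membered ring of three carbons and two oxygens there, attached through the ring carbon that stands between the two oxygens. In both members this group sits directly on C5, an atom that gains a bond in the reaction. The rest of the drawing is common to the two members. C5 also bears a difluoromethyl group and is double-bonded to O7, which makes this partner a ketone. The other reactant is ethanol, in which C1 bears H1 and is bonded to O3, and O3 bears H3. Two bonds break and two form: H1-C1 breaks and H1-C5 forms, while O3-H3 breaks and H3-O7 forms. C1-O3 rises to a double bond, and C5-O7 drops to a single bond. Ethanol thereby gives acetaldehyde, with its carbonyl group at C1 and O3. The ketone gives a secondary alcohol in which C5 holds the former H1, the hydroxyl oxygen O7, the difluoromethyl group and the varied group. C5 is a stereocentre in this product, drawn as one configuration.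

The numbers compared are electronic energies at B3LYP-D3(BJ)/def2-SVP; the energies in both media rest on the geometries optimised in the gas phase; for either member a barrier is the height above the separated molecules; no lower barrier is named where the two lie within 1.0 kcal/mol.

The 2-methoxyphenyl member comes to a barrier of 15.9 kcal/mol in the gas phase, the 1,3-dioxolan-2-yl member to one of 9.5 kcal/mol; between the two lies a gap of 6.4 kcal/mol, the 1,3-dioxolan-2-yl member being the lower.

The 2-methoxyphenyl member's barrier stands at 19.7 kcal/mol and the 1,3-dioxolan-2-yl member's at 13.4 kcal/mol in a conductor-like polarizable continuum model of acetonitrile; between the two lies a gap of 6.3 kcal/mol, the 1,3-dioxolan-2-yl member being the lower.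

With the change of medium the 2-methoxyphenyl member's barrier moves by +3.8 kcal/mol and the 1,3-dioxolan-2-yl member's by +3.9 kcal/mol; the 1,3-dioxolan-2-yl member's barrier less the 2-methoxyphenyl member's makes a gap of -6.4 kcal/mol before the change and of -6.3 kcal/mol after, a move of 0.1 kcal/mol.

With 251 pairs of 227 reactions of this class counted, 2.4 kcal/mol is the median size of a barrier's move and 0.4 kcal/mol that of a gap's; eight of ten gaps move by 0.9 kcal/mol or less; counted over the 135 pairs whose gap is called in the gas phase: the same order in the conductor-like model of acetonitrile in 110, the other order in none, too close to call in 25; the count takes in this pair too.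

When a further pair of the class is taken up, take the gap in the gas phase as the estimate of the gap in the conductor-like model of acetonitrile, usually to within 0.9 kcal/mol; against a gap's 0.4 kcal/mol, a barrier's own median move is 2.4 kcal/mol: twice as much or more; how true the continuum model is lies outside these numbers.

For this pair the gap's move is 0.1 kcal/mol: within the 0.9 kcal/mol that covers eight cases of ten; the pair's order holds: the 1,3-dioxolan-2-yl member has the lower barrier in the gas phase and in the conductor-like model of acetonitrile.

How often such an estimate holds was counted on some computed cases of the class; for further cases it may hold less often.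

B3LYP-D3(BJ)/def2-SVP puts the gas-phase barriers too low: on the same geometries ωB97M-V/def2-TZVP gives 24.6 kcal/mol for the 2-methoxyphenyl member and 19.8 kcal/mol for the 1,3-dioxolan-2-yl member.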